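`C/[CH:6]=[CH:9]/[CH2:5][O:1]/[CH:3]=[CH:8]/c1cccc(Cl)c1`

Let us start with what stands on the board. A methyl group sits on C6, and C6 is joined by a double bond to C9. C5 is a methylene carbon between C9 and the ether oxygen O1. On the other side of O1, C3 carries a hydrogen and a double bond to C8, and C8 bears the chlorophenyl group. Here is the step as drawn: `C/[CH:6]=[CH:9]/[CH2:5][O:1]/[CH:3]=[CH:8]/c1cccc(Cl)c1>>C[C@@H:6]([CH:9]=[CH2:5])[C@H:8](c1cccc(Cl)c1)[CH:3]=[O:1]`. As drawn, from left to right, this step is a Claisen-type [3,3]-sigmatropic rearrangement of an allyl vinyl or allyl aryl ether, sulfide or amine. Reading the two sides against each other, we see that C8-C6 forms and O1-C5 breaks. C3-O1 rises to a double bond, and so does C5-C9. C8-C3 drops to a single bond, and so does C9-C6. In the product, the methyl group and the chlorophenyl group stand on neighbouring carbons, C6 and C8.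

The saddle point and the minima on both sides are optimised at B3LYP-D3(BJ)/def2-SVP, in gas phase, and every other level on our board is a single point on those geometries. At the saddle point, the reacting atoms form a ring, and its shape is a boat. How high is the barrier of this step? What is its reaction energy? And how far do these numbers differ from level to level?

One convention goes on the board now: unless something else is named, barriers are counted from the reactant at its lowest located minimum and given in electronic energy, in the gas phase, at B3LYP-D3(BJ)/def2-SVP. The geometry's own level gives a barrier that comes to 26.8 kcal/mol in electronic energy above the reactant at its lowest located minimum at B3LYP-D3(BJ)/def2-SVP in the gas phase. For the two ends of the step, we note a -10.7 kcal/mol reaction energy in electronic energy between the reactant and the product, each at its lowest located minimum at B3LYP-D3(BJ)/def2-SVP in the gas phase.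

We keep the basis set for the next column. Here the calculation has a barrier that comes to 31.6 kcal/mol in electronic energy above the reactant at its lowest located minimum at B3LYP/def2-SVP//B3LYP-D3(BJ)/def2-SVP in the gas phase. Beside it we write a -5.9 kcal/mol reaction energy in electronic energy between the reactant and the product, each at its lowest located minimum at B3LYP/def2-SVP//B3LYP-D3(BJ)/def2-SVP in the gas phase. From B3LYP-D3(BJ)/def2-SVP to B3LYP/def2-SVP//B3LYP-D3(BJ)/def2-SVP the barrier, counted from the reactant at its lowest located minimum, rises by 4.8 kcal/mol; both barriers are in electronic energy in the gas phase.

Now we write a new name at the head of the next column. This single point yields a barrier that comes to 35.4 kcal/mol in electronic energy above the reactant at its lowest located minimum at M06-2X/def2-TZVP//B3LYP-D3(BJ)/def2-SVP in the gas phase. The two ends of the step stand at a -10.2 kcal/mol reaction energy in electronic energy between the reactant and the product, each at its lowest located minimum at M06-2X/def2-TZVP//B3LYP-D3(BJ)/def2-SVP in the gas phase. From B3LYP-D3(BJ)/def2-SVP to M06-2X/def2-TZVP//B3LYP-D3(BJ)/def2-SVP the barrier, counted from the reactant at its lowest located minimum, rises by 8.6 kcal/mol; both barriers are in electronic energy in the gas phase.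

One column remains on the board. There we enter a barrier that comes to 31.6 kcal/mol in electronic energy above the reactant at its lowest located minimum at ωB97X-D/6-311+G(d,p)//B3LYP-D3(BJ)/def2-SVP in the gas phase. Under it goes a -14.9 kcal/mol reaction energy in electronic energy between the reactant and the product, each at its lowest located minimum at ωB97X-D/6-311+G(d,p)//B3LYP-D3(BJ)/def2-SVP in the gas phase. From B3LYP-D3(BJ)/def2-SVP to ωB97X-D/6-311+G(d,p)//B3LYP-D3(BJ)/def2-SVP the barrier, counted from the reactant at its lowest located minimum, rises by 4.8 kcal/mol; both barriers are in electronic energy in the gas phase.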